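`C=C[C:6]#[N+:9][O-:8].O=[N+]([O-])/[CH:2]=[CH:7]/C(F)(F)F>>C=C[C:6]1=[N:9][O:8][C@@H:7](C(F)(F)F)[C@@H:2]1[N+](=O)[O-]`

`C=C[C:6]#[N+:9][O-:8].CC/[CH:7]=[CH:2]/[N+](=O)[O-]>>C=C[C:6]1=[N:9][O:8][C@@H:7](CC)[C@@H:2]1[N+](=O)[O-]`

Each of the two reactions drawn here, read from left to right, is a 1,3-dipolar cycloaddition of a nitrile oxide to an alkene.

The two reactions differ in one group: the alkene carbon C7 bears a trifluoromethyl group in the trifluoromethyl member and an ethyl group in the ethyl member. The nitrile oxide is the same molecule in each, a chain of C6, N9 and O8 with a triple bond C6-N9, a positive formal charge on N9, a negative formal charge on O8 and a vinyl group on C6. The alkene partner is a nitroalkene: C2 carries the nitro group and one hydrogen, C7 the varied group and one hydrogen, and the two groups stand trans across the double bond C2-C7. In both reactions two bonds form, C6-C2 and O8-C7, and no bond breaks. C6-N9 drops to a double bond, and C2-C7 drops to a single bond. The varied group sits directly on C7, an atom that gains a bond, and the neighbouring atom C2 gains the other new bond. Each product is a five-membered ring of C6, N9, O8, C7 and C2, with the vinyl group on C6, the nitro group on C2 and the varied group on C7; C2 and C7 are stereocentres as drawn.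

A gap is called only where it is larger than 1.0 kcal/mol; the geometries come from B3LYP-D3(BJ)/def2-SVP for both levels; the zero of both barriers is the separated molecules; the kind of energy and the medium stay the same throughout: electronic energy, in the gas phase.

At B3LYP-D3(BJ)/def2-SVP the barrier is 4.1 kcal/mol for the trifluoromethyl member and 6.8 kcal/mol for the ethyl member: the two lie 2.7 kcal/mol apart, and the trifluoromethyl member has the lower barrier.

At ωB97M-V/def2-TZVP the calculation gives 8.6 kcal/mol for the trifluoromethyl member and 11.2 kcal/mol for the ethyl member: the two lie 2.6 kcal/mol apart, and the trifluoromethyl member has the lower barrier.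

The trifluoromethyl member's barrier moves by +4.5 kcal/mol from B3LYP-D3(BJ)/def2-SVP to ωB97M-V/def2-TZVP, the ethyl member's by +4.4 kcal/mol; the gap between the two, counted as the ethyl member's barrier less the trifluoromethyl member's, changes from +2.7 kcal/mol to +2.6 kcal/mol, by 0.1 kcal/mol.

For the 781 pairs counted in this class, which 884 reactions make up, a gap moves by 0.3 kcal/mol in the median where a barrier moves by 4.8 kcal/mol (sizes alone), and by 0.6 kcal/mol or less in eight pairs of ten; of the 445 pairs whose gap is called at B3LYP-D3(BJ)/def2-SVP, the order is kept at ωB97M-V/def2-TZVP by 409, turned round by none and too close to call for 36; this pair is among those counted.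

Should a further pair of this class come up, the gap at B3LYP-D3(BJ)/def2-SVP carries over to ωB97M-V/def2-TZVP as it is, within 0.6 kcal/mol in eight cases of ten; against a gap's 0.3 kcal/mol, a barrier's own median move is 4.8 kcal/mol: twice as much or more; the 0.6 kcal/mol comes from the spread of the gaps' moves and holds nothing of the error of either level.

This pair's gap moves by 0.1 kcal/mol, within the 0.6 kcal/mol that eight of ten keep; and the order stands: the lower barrier is the trifluoromethyl member's at B3LYP-D3(BJ)/def2-SVP and at ωB97M-V/def2-TZVP.

How often such an estimate holds was counted on some computed cases of the class; for further cases it may hold less often.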